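Bonds to make and break in `CO[C:7](=[O:2])[N-:9][N+:6]#[C:5]COC(C)=O>>CO[c:7]1[o:2][c:5](COC(C)=O)[n:6][n:9]1`: C5-O2 is the one new bond, and no pair of bonded atoms is separated. The step drawn here, read from left to right, is a ring closure of an N-acyl nitrile imine to a 1,3,4-oxadiazole. The ring closes through the carbonyl oxygen of the alkoxycarbonyl group on nitrogen, not through that group's alkoxy oxygen. On the left sits an open chain, neutral overall, with two formal charges: N9 is negative and N6 is positive. N6 is joined to N9 and triple-bonded to C5. These three atoms, C5, N6 and N9, make up the nitrile imine unit of the reactant. N9 also carries C7, a carbonyl carbon that holds O2 as its double-bonded oxygen and bears a methoxy group. C5 carries a methylene bearing an acetate ester, which makes an acetoxymethyl group. The product has no formal charges. It is a five-membered ring. Its ring atoms in order are O2, C5, N6, N9 and C7, with O2 joined to both ring carbons. In the drawing of this ring, C7-O2 drops to a single bond and N9-C7 rises to a double bond. C5-N6 stands as a triple bond on the left and a double bond on the right. N6 and N9 are adjacent ring nitrogens, and each is bare of substituents. Both levels are run on one set of geometries, from B3LYP-D3(BJ)/def2-SVP; by reaction energy is meant the difference between the reactant and the product, each at its lowest located minimum; electronic energies in the gas phase are used throughout. From B3LYP-D3(BJ)/def2-SVP to B3LYP-D3(BJ)/def2-TZVP this step's reaction energy goes from -23.8 kcal/mol to -22.7 kcal/mol; the shift is +1.1 kcal/mol. Within the class, over 134 counted steps, the shift has its median at +0.9 kcal/mol; +0.1 kcal/mol to +1.4 kcal/mol holds eight of ten; this step, one of those counted, lies inside that span. For a further step in this class, the estimate of the reaction energy at B3LYP-D3(BJ)/def2-TZVP is the value at B3LYP-D3(BJ)/def2-SVP plus 0.9 kcal/mol, with a margin of 0.8 kcal/mol, as far as that span reaches from the median; the margin tells how well the one level can stand in for the other in this class, not how accurate either is. Applied to this step, the rule turns -23.8 kcal/mol into -22.9 kcal/mol (plus 0.9 kcal/mol); the value computed at B3LYP-D3(BJ)/def2-TZVP is -22.7 kcal/mol, a gap of 0.2 kcal/mol, inside the margin. With the geometries unchanged, a better level, ωB97M-V/def2-TZVP, gives this step a reaction energy of -31.8 kcal/mol.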